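I have this dipole and this boron-bearing alkene: in which ways can they join, and how high is the barrier on each path?

Let us begin with the drawings and take it slowly. The dipole is `CC(=O)/[CH:5]=[N+:2](/C)[O-:9]`. C5 carries the acetyl group and is double-bonded to N2, and N2 carries a methyl group and O9. The alkene is `COB(OC)[CH:3]=[CH2:1]`. C3 carries the dimethoxyboryl group, and C1 is a methylene end.

The dipole offers two ends, C5 and O9, and the alkene offers two ends, C1 and C3. That gives a fork. Pairing C5 with C3 and O9 with C1 looks like this: `CC(=O)/[CH:5]=[N+:2](/C)[O-:9].COB(OC)[CH:3]=[CH2:1]>>COB(OC)[C@H:3]1[C@@H:5](C(C)=O)[N:2](C)[O:9][CH2:1]1`. Pairing C5 with C1 and O9 with C3 looks like this: `CC(=O)/[CH:5]=[N+:2](/C)[O-:9].COB(OC)[CH:3]=[CH2:1]>>COB(OC)[C@H:3]1[O:9][N:2](C)[C@@H:5](C(C)=O)[CH2:1]1`. Either way the product has a ring of five atoms, made of C5, N2, O9, C1 and C3. C3 is the substituted carbon, so the paths are named by what it bonds to: at carbon means C5, and at oxygen means O9. Each pairing comes in an exo and an endo shape. In the endo shape the dimethoxyboryl group points to the side of the dipole's middle atom, and in the exo shape it points away from it. That makes four paths from the same two molecules.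

What might one guess from the structures alone? The forecaster reasoned that the acetyl group would make C5 the most electrophilic and most encumbered end of the dipole. It expected C1 to be the more open end of the alkene and mistook it for the more nucleophilic end, though the π-accepting boron group makes C1 the electrophilic one. Working from that mistaken polarity, the forecaster argued that joining C1 to C5 and C3 to O9 would be favoured on both counts. The forecaster thought that the reverse pairing would put the boron group and the acetyl group on adjacent ring carbons, so both of its paths should have the higher barriers. In the oxygen pair, the forecaster expected that boron in the endo shape would gain a stabilizing contact with the acetyl oxygen, which the exo shape would lack. In the carbon pair, the forecaster expected that the endo shape would press the boron group against its neighbours with nothing in return, so the exo shape should lie below it. The forecaster judged that the endo path at carbon would have the highest barrier of the four.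

Energies are given in electronic energy at ωB97M-V/def2-TZVP//B3LYP-D3(BJ)/def2-SVP in the gas phase and a barrier is counted from the separated molecules, unless something else is named. The blind forecast that the barriers would rise in the order the endo substituted carbon at oxygen path, the exo substituted carbon at oxygen path, the exo substituted carbon at carbon path and the endo substituted carbon at carbon path does not hold: in rising order of the barrier in electronic energy above the separated molecules at ωB97M-V/def2-TZVP//B3LYP-D3(BJ)/def2-SVP in the gas phase: the endo substituted carbon at carbon path, 5.8 kcal/mol; the endo substituted carbon at oxygen path, 7.3 kcal/mol, and the exo substituted carbon at carbon path, 7.4 kcal/mol, and the exo substituted carbon at oxygen path, 8.3 kcal/mol, about the same.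

Now put the two endo paths side by side. The endo substituted carbon at carbon path is favoured over the endo substituted carbon at oxygen path, of the paths computed. In numbers, the barrier in electronic energy above the separated molecules at ωB97M-V/def2-TZVP//B3LYP-D3(BJ)/def2-SVP in the gas phase of the endo substituted carbon at carbon path lies 1.5 kcal/mol below that of the endo substituted carbon at oxygen path. Inside the carbon pair, the barrier in electronic energy above the separated molecules at ωB97M-V/def2-TZVP//B3LYP-D3(BJ)/def2-SVP in the gas phase of the endo substituted carbon at carbon path lies 1.6 kcal/mol below that of the exo substituted carbon at carbon path. The four paths spread over a range of 2.5 kcal/mol between the lowest and the highest value of the barrier in electronic energy above the separated molecules at ωB97M-V/def2-TZVP//B3LYP-D3(BJ)/def2-SVP in the gas phase in the series.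

Next, look at each saddle point and its two new bonds. The pairing of C5 with C3 gives 2.26 Å for C5-C3 and 1.98 Å for O9-C1 at the transition state of the exo substituted carbon at carbon path in the exo shape. In the endo shape it gives 2.23 Å for C5-C3 and 1.94 Å for O9-C1 at the transition state of the endo substituted carbon at carbon path. The pairing of C5 with C1 gives 2.07 Å for C5-C1 and 2.17 Å for O9-C3 at the transition state of the exo substituted carbon at oxygen path in the exo shape. In the endo shape it gives 2.05 Å for C5-C1 and 2.17 Å for O9-C3 at the transition state of the endo substituted carbon at oxygen path.

Lengths alone leave open how far those bonds have come, and for that we need a second measure: the bond orders are of Wiberg's kind, in the IAO basis, at B3LYP-D3(BJ)/def2-SVP. For the paths at carbon, the two forming bonds have made 40% of their change in bond order on average at the transition state of the exo substituted carbon at carbon path, and the two forming bonds have made 42% of their change in bond order on average at the transition state of the endo substituted carbon at carbon path. For the paths at oxygen, the two forming bonds have made 41% of their change in bond order on average at the transition state of the exo substituted carbon at oxygen path, and the two forming bonds have made 41% of their change in bond order on average at the transition state of the endo substituted carbon at oxygen path. The transition state is central in all four paths.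

The calculation also sets the two new bonds of each path against each other by a synchronicity. The paths at carbon come to a synchronicity of 0.87 at the transition state of the exo substituted carbon at carbon path and a synchronicity of 0.87 at the transition state of the endo substituted carbon at carbon path. The paths at oxygen come to a synchronicity of 0.86 at the transition state of the exo substituted carbon at oxygen path and a synchronicity of 0.86 at the transition state of the endo substituted carbon at oxygen path.

Each path ends in its own closed ring; in rising order of the reaction energy in electronic energy between the separate, relaxed molecules of the two sides at ωB97M-V/def2-TZVP//B3LYP-D3(BJ)/def2-SVP in the gas phase: the exo substituted carbon at carbon path, -35.0 kcal/mol; the endo substituted carbon at carbon path, -33.4 kcal/mol; the endo substituted carbon at oxygen path, -31.5 kcal/mol, and the exo substituted carbon at oxygen path, -31.0 kcal/mol, about the same.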